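The reactant `C[C:4]1=[C:9](C)[C@@H:8](Cc2ccccc2)[C:1]1=O` is a four-membered ring. C1 is its carbonyl carbon, joined to both C4 and C8. C4 and C9 are the two alkene carbons, and each carries a methyl group. C8 is the saturated ring carbon, and it carries a benzyl group and one hydrogen. As drawn, the reaction is `C[C:4]1=[C:9](C)[C@@H:8](Cc2ccccc2)[C:1]1=O>>C[C:4](/[C:9](C)=[CH:8]/Cc1ccccc1)=[C:1]=O`. As drawn, from left to right, this step is an electrocyclic ring opening of a cyclobutenone to a vinylketene. In the drawing, C1-C8 breaks. C1-C4 rises to a double bond. C9-C8 rises to a double bond as well. C4-C9 drops to a single bond.

How high the barrier might be can be estimated from these structures. The forecaster reasoned that the ring would release its tension only late on the path. It pictured C1-C8 as still largely intact at the saddle point. The two methyl groups should ease the twisting of the ring slightly. The benzyl group should rotate outward at no cost. The forecaster expected a barrier within thermal reach.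

The balance between the two sides could be estimated the same way. The forecaster reasoned that release of the ring's tension would favour the open form. It thought a ketene would be intrinsically less stable than a ketone. It judged that the lost ring bond would not be fully repaid. Extended conjugation from C8 through C9 and C4 to the ketene should help the open form, and the methyl group on C4 should help it too. The forecaster concluded that the two forms would lie close in energy, and that the ring would be slightly favoured, so the step should be mildly uphill.

To put numbers on this, unless something else is named, an energy here is an electronic energy at ωB97M-V/def2-TZVP on geometries from B3LYP-D3(BJ)/def2-SVP in the gas phase, and a barrier is counted from the reactant at its lowest located minimum. The calculation gives a 30.9 kcal/mol barrier in electronic energy above the reactant at its lowest located minimum at ωB97M-V/def2-TZVP//B3LYP-D3(BJ)/def2-SVP in the gas phase for this opening. The blind forecast of 29.0 kcal/mol for the barrier in electronic energy above the reactant at its lowest located minimum at ωB97M-V/def2-TZVP//B3LYP-D3(BJ)/def2-SVP in the gas phase lies 1.9 kcal/mol under the calculated value and counts as a hit.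

The same stationary points can be taken to other levels. The barrier in electronic energy above the reactant at its lowest located minimum in the gas phase, always with the saddle point and the minima on both sides as optimised at B3LYP-D3(BJ)/def2-SVP, comes to 27.8 kcal/mol at B3LYP-D3(BJ)/def2-SVP, 28.2 kcal/mol at B3LYP-D3(BJ)/6-31G(d), 29.8 kcal/mol at M06-2X/def2-TZVP, 31.5 kcal/mol at ωB97X-D/def2-TZVP and 30.9 kcal/mol at ωB97M-V/def2-TZVP. Each of these can also be set beside the level of the geometries. One case keeps the functional and changes the basis set. Set against B3LYP-D3(BJ)/def2-SVP, B3LYP-D3(BJ)/6-31G(d)//B3LYP-D3(BJ)/def2-SVP moves the barrier, counted from the reactant at its lowest located minimum, by 0.4 kcal/mol, which counts as about the same, both in electronic energy in the gas phase. In the other two cases the functional changes as well. Set against B3LYP-D3(BJ)/def2-SVP, M06-2X/def2-TZVP//B3LYP-D3(BJ)/def2-SVP raises the barrier, counted from the reactant at its lowest located minimum, by 2.0 kcal/mol, both in electronic energy in the gas phase. Set against B3LYP-D3(BJ)/def2-SVP, ωB97X-D/def2-TZVP//B3LYP-D3(BJ)/def2-SVP raises the barrier, counted from the reactant at its lowest located minimum, by 3.7 kcal/mol, both in electronic energy in the gas phase.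

What remains is where the step leads. The opening shows a reaction energy of 9.0 kcal/mol in electronic energy between the minima at the two ends of the path at B3LYP-D3(BJ)/def2-SVP in the gas phase. It also shows a reaction energy of 9.9 kcal/mol in electronic energy between the minima at the two ends of the path at ωB97M-V/def2-TZVP//B3LYP-D3(BJ)/def2-SVP in the gas phase. The calculation adds a reaction energy of 6.9 kcal/mol in electronic energy between the separate, relaxed molecules of the two sides at ωB97M-V/def2-TZVP//B3LYP-D3(BJ)/def2-SVP in the gas phase. The blind forecast of 4.0 kcal/mol for the reaction energy in electronic energy between the separate, relaxed molecules of the two sides at ωB97M-V/def2-TZVP//B3LYP-D3(BJ)/def2-SVP in the gas phase lies 2.9 kcal/mol under the calculated value.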